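In `C[CH:2]([NH2:3])[NH:5][C:6](N)=[CH2:8]` the carbon C2 bears a methyl group, the amino nitrogen N3 and the bridging nitrogen N5. N5 is bonded to C6, and C6 in turn bears a further amino group and the terminal methylene carbon C8. H3 sits on N3.

Which bonds must change to reach `[H]/[N:3]=[CH:2]\C` and `[H]/[N:5]=[C:6](/N)[CH3:8]`? N3-H3 breaks and C8-H3 forms, so the hydrogen passes from nitrogen to the methylene end. C2-N5 breaks, and the molecule parts into two fragments. C2-N3 rises to a double bond, N5-C6 rises to a double bond, and C6-C8 drops to a single bond.

How are the reacting atoms arranged where all this happens? At the saddle point H3, N3, C2, N5, C6 and C8 form a ring of six atoms.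

How high is the climb, and by what convention is it counted? For the energies, what follows is electronic energy at B3LYP-D3(BJ)/def2-SVP in the gas phase wherever nothing else is named, with each barrier counted from the minimum at the reactant end of the path. The calculation gives a barrier in electronic energy above the minimum at the reactant end of the path at B3LYP-D3(BJ)/def2-SVP in the gas phase that comes to 34.6 kcal/mol.

What does the dispersion term contribute to this number? Single points on the same optimised structures give a barrier in electronic energy above the minimum at the reactant end of the path at B3LYP/def2-SVP//B3LYP-D3(BJ)/def2-SVP in the gas phase that comes to 35.8 kcal/mol. By the calculation, at B3LYP-D3(BJ)/def2-SVP, in electronic energy, the D3(BJ) dispersion term lowers the barrier, counted from the minimum at the reactant end of the path, by 1.2 kcal/mol.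

What do the two remaining levels give for the same climb? One single-point calculation gives a barrier in electronic energy above the minimum at the reactant end of the path at M06-2X/def2-TZVP//B3LYP-D3(BJ)/def2-SVP in the gas phase that comes to 40.4 kcal/mol. The other gives a barrier in electronic energy above the minimum at the reactant end of the path at ωB97M-V/def2-TZVP//B3LYP-D3(BJ)/def2-SVP in the gas phase that comes to 40.0 kcal/mol.

Where do the two fragments lie relative to the starting molecule? The geometry's own level gives a reaction energy in electronic energy between the minima at the two ends of the path at B3LYP-D3(BJ)/def2-SVP in the gas phase that comes to 3.3 kcal/mol. With the dispersion term left out, the calculation gives a reaction energy in electronic energy between the minima at the two ends of the path at B3LYP/def2-SVP//B3LYP-D3(BJ)/def2-SVP in the gas phase that comes to 2.2 kcal/mol. Next comes a reaction energy in electronic energy between the minima at the two ends of the path at M06-2X/def2-TZVP//B3LYP-D3(BJ)/def2-SVP in the gas phase that comes to 4.8 kcal/mol. The fourth value is a reaction energy in electronic energy between the minima at the two ends of the path at ωB97M-V/def2-TZVP//B3LYP-D3(BJ)/def2-SVP in the gas phase that comes to 3.1 kcal/mol.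

How does the barrier move against the geometry's own level? According to the calculation, going from B3LYP-D3(BJ)/def2-SVP to M06-2X/def2-TZVP//B3LYP-D3(BJ)/def2-SVP, in electronic energy in the gas phase, raises the barrier, counted from the minimum at the reactant end of the path, by 5.8 kcal/mol. Likewise, going from B3LYP-D3(BJ)/def2-SVP to ωB97M-V/def2-TZVP//B3LYP-D3(BJ)/def2-SVP, in electronic energy in the gas phase, raises the barrier, counted from the minimum at the reactant end of the path, by 5.4 kcal/mol.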